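What could the forecaster see? It had the drawn structures, the bonds that change, the level, the medium and the question. It had no number of the calculation: no energy, no length, no bond order. I start from the same place.

The reactant is `CC(C)O[CH:7]1[CH2:6][C:1](=O)[CH2:3]1`. I count the ring: C1, C6, C7, C3. That makes four atoms, so this is a four-membered ring. C1 carries the carbonyl oxygen. C7 carries the isopropoxy group through its ether oxygen. C6 and C3 are methylene carbons, each bonded to both C1 and C7.

The products are `[CH2:3]=[CH:7]OC(C)C` and `[CH2:6]=[C:1]=O`. The alkene holds C7, C3 and the isopropoxy group. The ketene holds C1, C6 and the carbonyl oxygen. So I write down the changes. C6-C7 breaks. C3-C1 breaks. C6-C1 rises to a double bond. C7-C3 rises to a double bond.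

The step drawn here, read from left to right, is a [2+2] cycloreversion of a cyclobutanone to a ketene and an alkene.

I turn to what the forecaster reasoned. The forecaster reasoned that a four-membered carbocycle would resist a synchronous break of both bonds. The forecaster expected one bond to run well ahead of the other. The forecaster argued that the substituents would decide which bond leads. The forecaster reasoned that breaking C6-C7 would leave positive character on C7, and it expected the oxygen lone pair to stabilize that centre. The electrons of that bond should flow toward C6 and into the carbonyl. Breaking C3-C1 would place charge where nothing comparable could stabilize it. So C6-C7 was expected to be the long bond, close to severed. C3-C1 was expected to stretch and keep much of its bonding.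

The forecaster thought that the step would still have to pay for two carbon-carbon bonds. The forecaster argued that the ether oxygen should ease the climb by stabilizing a polar transition state. The forecaster assumed that the gas phase would give the dipolar structure no help. The forecaster judged that one bond largely broken beside one partly stretched would make a central transition state overall.

Now the calculation, one item at a time. I begin with the saddle point itself. The optimised structure has a single imaginary frequency of 219i cm-1.

How far apart do C6 and C7 stand? The path opens with a C6-C7 distance of 1.56 Å at the reactant end of the path, and the saddle point has a C6-C7 distance of 2.67 Å at the transition state. The forecast of 2.35 Å for C6-C7 came out 0.32 Å too short.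

I ask the same of the other ring bond. For this pair the calculation has a C3-C1 distance of 1.53 Å at the reactant end of the path and a C3-C1 distance of 1.68 Å at the transition state. The forecast of 1.95 Å for C3-C1 came out 0.27 Å too long.

Energy comes next. Energies are given in free energy (harmonic, 1 atm) at ωB97M-V/def2-TZVP//B3LYP-D3(BJ)/def2-SVP in the gas phase, unless something else is named, and a barrier is counted from the reactant at its lowest located minimum. For the whole step the calculation arrives at a reaction energy of 8.1 kcal/mol in free energy (harmonic, 1 atm) between the separate, relaxed molecules of the two sides at ωB97M-V/def2-TZVP//B3LYP-D3(BJ)/def2-SVP in the gas phase.

Then the climb itself. Keeping the structures of the saddle point and of the minima on both sides as B3LYP-D3(BJ)/def2-SVP gave them, the barrier in free energy (harmonic, 1 atm) above the reactant at its lowest located minimum in the gas phase is 36.1 kcal/mol at B3LYP-D3(BJ)/def2-SVP, 36.4 kcal/mol at B3LYP-D3(BJ)/6-31G(d), 40.4 kcal/mol at M06-2X/def2-TZVP, 45.1 kcal/mol at ωB97X-D/def2-SVP and 42.2 kcal/mol at ωB97M-V/def2-TZVP. The blind forecast of 46.0 kcal/mol for the barrier in free energy (harmonic, 1 atm) above the reactant at its lowest located minimum at ωB97M-V/def2-TZVP//B3LYP-D3(BJ)/def2-SVP in the gas phase came out 3.8 kcal/mol too high.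

Now I look inside the saddle point. The bond orders are of Wiberg's kind, in the IAO basis and the charges are IAO charges, at B3LYP-D3(BJ)/def2-SVP. I read the charges atom by atom, reactant end beside saddle point. The methylene end of the ketene fragment has -0.34 e on C6 at the reactant end of the path and -0.47 e on C6 at the transition state. Its carbonyl neighbour has 0.39 e on C1 at the reactant end of the path and 0.32 e on C1 at the transition state. The ether carbon has 0.10 e on C7 at the reactant end of the path and 0.18 e on C7 at the transition state. The remaining ring carbon has -0.32 e on C3 at the reactant end of the path and -0.32 e on C3 at the transition state.

Then the four bonds. One pair stands at C6-C7 with a bond order of 0.23 and C3-C1 with a bond order of 0.70. The other pair stands at C6-C1 with a bond order of 1.43 and C7-C3 with a bond order of 1.20.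

How far has each ring bond come? C6-C7 has covered 76% of the way to its product bond order. C3-C1 has covered 27% of the way to its product bond order. On average the two breaking bonds stand at 51% of their change in bond order. The blind forecast that the transition state would be central holds: this is a central transition state.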